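The starting ether `FC(F)(F)/[CH:9]=[CH:8]/[CH2:1][O:2][CH:4]=[CH2:3]` carries a trifluoromethyl group on C9, the outer carbon of the double bond C8-C9. The methylene carbon C1 links that double bond to the oxygen O2, and O2 bears the vinyl group made of C4 and C3. C3 is an unsubstituted methylene end.

Which bonds must change to reach `FC(F)(F)[C@H:9]([CH2:3][CH:4]=[O:2])[CH:8]=[CH2:1]`? C3-C9 forms and O2-C1 breaks. C4-O2 rises to a double bond, and C1-C8 rises to a double bond. C3-C4 drops to a single bond, and C8-C9 drops to a single bond. The six reacting atoms form a ring at the transition state, and its shape is the boat. In the product C9 holds the trifluoromethyl group, a vinyl group and the chain that ends in the aldehyde.

What would one expect from the structures alone? The forecaster reasoned that the boat ring should cost something extra in energy. It reasoned that the trifluoromethyl group on C9 should make the cleavage at the allyl side less comfortable, so the climb should come out somewhat raised. The forecaster thought that the new carbonyl should give a fair driving force, so it expected a transition state before the midpoint. The forecaster argued that the carbon-oxygen bond should loosen while the carbon-carbon bond would only begin to close. It expected the trifluoromethyl group to sharpen that difference. The forecaster pictured a single passage through one transition state, with no intermediate expected.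

Two conventions are needed for the walk along the path. For the energies, what follows is electronic energy at B3LYP-D3(BJ)/def2-SVP in the gas phase wherever nothing else is named, with each barrier counted from the minimum at the reactant end of the path. For the bonds, the charges are IAO charges and the bond orders are of Wiberg's kind, in the IAO basis.

Where do the two sigma bonds stand on the way up? The calculation gives this position: 23% into the stretch of the path in which the bonds change, the electronic energy at B3LYP-D3(BJ)/def2-SVP in the gas phase stands at 26.7 kcal/mol above the minimum at the reactant end of the path; C3-C9 is 2.54 Å long (bond order 0.11), O2-C1 is 1.71 Å long (0.69).

How high is the top? The calculation gives a barrier of 31.6 kcal/mol in electronic energy above the minimum at the reactant end of the path at B3LYP-D3(BJ)/def2-SVP in the gas phase. On the same geometry it gives a barrier of 38.1 kcal/mol in electronic energy above the minimum at the reactant end of the path at ωB97M-V/def2-TZVP//B3LYP-D3(BJ)/def2-SVP in the gas phase. On the height, the blind forecast of 33.0 kcal/mol for the barrier in electronic energy above the minimum at the reactant end of the path at B3LYP-D3(BJ)/def2-SVP in the gas phase came out 1.4 kcal/mol too high, which counts as a hit.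

Where on the path does that top lie? In the calculation the transition state comes at 42% of the stretch of the path in which the bonds change. On its position, the blind forecast that the transition state would be early does not hold: judged by how far the bond changes have come, the transition state is central.

What is left of the old bond beyond the top, and what is there of the new one? The calculation shows that 75% into the stretch of the path in which the bonds change, the electronic energy at B3LYP-D3(BJ)/def2-SVP in the gas phase stands at 19.5 kcal/mol above the minimum at the reactant end of the path; C3-C9 is 2.02 Å long (bond order 0.70), O2-C1 is 2.27 Å long (0.09).

Do the two bonds change side by side? By the calculation O2-C1 reaches half of its change at 38% of the stretch of the path in which the bonds change, while C3-C9 reaches half of its change at 57% of that stretch. On the sequence, the blind forecast that O2-C1 would change before C3-C9 along the path holds: along the path C3-C9 lags behind O2-C1.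

Does anything interrupt the passage from ether to aldehyde? On the shape of the path, the forecast that the path would run in one stage holds: the path runs in one stage.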